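One bond has to be made and one has to be broken in `C=[C:2](C)[C:8](C)(O)[C-:6]=[NH2+:1]>>C=[C:2](C)/[C:6]([NH2:1])=[C:8](/C)O`. C6-C2 forms. C8-C2 breaks. In this step a carbon-carbon bond forms, a carbon-carbon bond breaks, a carbon-carbon single bond becomes a double bond and a carbon-nitrogen double bond becomes a single bond; the steps of its class, steps that start from one molecule, taken from a public data set and computed anew, all share this pattern of bonds between the same elements. Membership goes by the changing bonds and by which of them share an atom, not by what else the molecule bears; the largest member has 10 non-hydrogen atoms. The reactant is a single open-chain molecule with a formal positive charge on N1 and a formal negative charge on C6. C2 is an alkene carbon: it bears a methyl group, is doubly bonded to a methylene end and is singly bonded to C8. C8 is a saturated carbon with four neighbours: a methyl group, a hydroxyl group, C2 and C6. C6 bears no hydrogen, and its two neighbours are C8 and N1. N1 bears two hydrogens and is doubly bonded to C6. The unit that shifts is the alkene fragment attached through C2, which passes from C8 to C6. At the saddle point, C2, C6 and C8 form a ring of three atoms, and N1 lies outside it. C6-N1 drops to a single bond and C6-C8 rises to a double bond. The product is neutral and open-chain: C6 now bears C2 and an amino group, and C8 bears the methyl and hydroxyl groups at the new double bond. Gas phase, electronic energies, barriers from the minimum at the reactant end of the path; the geometries come from B3LYP-D3(BJ)/def2-SVP. Between M06-2X/def2-TZVP and ωB97M-V/def2-TZVP this step's barrier moves by +2.0 kcal/mol: from 28.7 kcal/mol to 30.7 kcal/mol. The class's own record, 137 steps computed alike: a median move of +2.1 kcal/mol, eight of ten from +1.2 kcal/mol to +2.8 kcal/mol: this step lies inside that span. Take the barrier at M06-2X/def2-TZVP of a next step computed alike and add the median of its class; the barrier at ωB97M-V/def2-TZVP should lie within 0.9 kcal/mol of that: the sum lay that near in eight of ten or more of the steps counted. Taken as it is, this step's barrier at M06-2X/def2-TZVP misses the one at ωB97M-V/def2-TZVP by 2.0 kcal/mol; with the median added it reads 30.8 kcal/mol and misses by 0.1 kcal/mol: within the allowance. The 137 steps counted include this step.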